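`C[C:4](=O)[C@:8]1(C)[CH:7]=[CH:5][C:6](c2ccc(F)cc2)=[CH:9]1`

C4-C7 has to be made and C4-C8 has to be broken in the reaction `C[C:4](=O)[C@:8]1(C)[CH:7]=[CH:5][C:6](c2ccc(F)cc2)=[CH:9]1>>C[C:4](=O)[C@H:7]1[C:8](C)=[CH:9][C:6](c2ccc(F)cc2)=[CH:5]1`.

The step drawn here, read from left to right, is a [1,5]-sigmatropic shift of an acyl group around a cyclopentadiene ring.

The reactant is a cyclopentadiene: a five-membered ring of carbon atoms that runs C8, C7, C5, C6, C9 and back to C8. Its two double bonds are C7-C5 and C6-C9, and the single bond C5-C6 joins them into a diene. C8 is the saturated ring atom. It carries a methyl group and an acetyl group, the latter attached through its carbonyl carbon, C4, and with its two different ring neighbours, C7 and C9, this makes C8 a stereocentre. C7, C5 and C9 each bear a hydrogen, and C6, an inner carbon of the diene, bears a para-fluorophenyl group.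

C4 keeps its oxygen and its methyl group on both sides of the arrow. Its one change of partner is within the ring: C4-C8 breaks, and C4-C7 forms between the carbonyl carbon and a ring neighbour of C8. In the same step, C7-C5 drops to a single bond and C6-C9 drops to a single bond, while C8-C9 rises to a double bond and C5-C6 rises to a double bond.

The product is a cyclopentadiene whose new double bonds are C8-C9 and C5-C6. Its saturated ring atom is C7, a stereocentre that bears a hydrogen and the acetyl group, and C8 bears the methyl group as its one substituent. C6 is an inner carbon of this diene and holds the para-fluorophenyl group.

B3LYP-D3(BJ)/def2-SVP for energies, geometries and harmonic frequencies alike, an ideal gas at 298.15 K and 1 atm; in this class one molecule passes through the saddle point, and barriers count from the reactant at its lowest located minimum.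

From electronic to Gibbs free energy a barrier adds three changes: zero-point energy, thermal enthalpy, and entropy times minus the temperature.

The barrier goes from 18.9 kcal/mol in electronic energy to 19.0 kcal/mol in free energy: by +0.1 kcal/mol.

By itself the entropy term is +1.2 kcal/mol: on one molecule's way to the saddle point, translation and nearly all rotation stay as they were.

In the 145 reactions counted for this class the median correction is -0.6 kcal/mol, four in five from -1.4 kcal/mol to +0.1 kcal/mol; here it lies at the upper end of that range.

Among these reactions a correction of -0.6 kcal/mol brought the electronic barrier to the one in free energy, within a margin of 0.8 kcal/mol, in at least four cases in five.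

What the median correction gives here, 18.3 kcal/mol, misses the computed 19.0 kcal/mol by 0.7 kcal/mol: inside the margin.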